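How high is the barrier for this step, and what does its transition state look like: `CC(C)C[C:1]1=[CH:5][CH2:4][S:10](=O)(=O)[CH2:3][CH:2]=[CH:7]1>>CC(C)C/[C:1]([CH:5]=[CH2:4])=[CH:7]/[CH:2]=[CH2:3].O=[S:10]=O`?

On seeing the structures, the forecaster reasoned that both carbon-sulfur bonds would break in one motion. The step drawn here, read from left to right, is a cheletropic loss of sulfur dioxide from a 2,7-dihydrothiepine 1,1-dioxide to a hexa-1,3,5-triene whose middle double bond is cis along the chain.

Let us read the drawing slowly. The drawn ring has seven atoms. One arm runs from S10 through C4 and C5 to C1, which carries the isobutyl group. The other arm runs from S10 through C3, C2 and C7 back to C1. C4-S10 and C3-S10 break, and the sulfur atom leaves with its two oxygen atoms. In the same step, C5-C1 and C7-C2 each drop to a single bond, while C4-C5, C1-C7 and C2-C3 each rise to a double bond.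

Now follow the reasoning of somebody who has only this drawing. The forecaster argued that the cost would lie in stretching two carbon-sulfur bonds before the growing conjugation of the triene and the relaxing sulfur paid it back. It reasoned that the flexible ring should reach the geometry it needs with ease. The forecaster thought that the isobutyl group on C1 should slightly stabilise allylic character on the C4 side. It expected C4-S10 to lag behind C3-S10 in the stretch, and that C3-S10 should stand the longer of the two at the saddle point. The forecaster expected both bonds to be clearly breaking together, with a transition state central on the path.

With that in mind, we can turn to the calculation and begin with the energies. Energies are given in electronic energy at ωB97M-V/def2-TZVP//B3LYP-D3(BJ)/def2-SVP in the gas phase, unless something else is named, and a barrier is counted from the reactant at its lowest located minimum. For the step as a whole there is a reaction energy of 20.7 kcal/mol in electronic energy between the separate, relaxed molecules of the two sides at ωB97M-V/def2-TZVP//B3LYP-D3(BJ)/def2-SVP in the gas phase. The calculation assigns the step a barrier in electronic energy above the reactant at its lowest located minimum at ωB97M-V/def2-TZVP//B3LYP-D3(BJ)/def2-SVP in the gas phase that comes to 37.1 kcal/mol. The blind forecast of 30.0 kcal/mol for the barrier in electronic energy above the reactant at its lowest located minimum at ωB97M-V/def2-TZVP//B3LYP-D3(BJ)/def2-SVP in the gas phase was 7.1 kcal/mol too low.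

Next come the two carbon-sulfur bonds, one arm of the ring at a time. The reactant has a C4-S10 distance of 1.85 Å at the reactant end of the path and a C3-S10 distance of 1.85 Å. The optimised saddle point has a C4-S10 distance of 2.50 Å at the transition state. The forecast of 2.35 Å for C4-S10 was 0.15 Å too short, which counts as a hit. On the other arm, the same structure has a C3-S10 distance of 2.23 Å. The forecast of 2.45 Å for C3-S10 was 0.22 Å too long. The forecast that C4-S10 would lag in the stretch and that C3-S10 would be the longer bond does not hold: the order is the reverse.

Lengths are one view of these bonds, and electrons give us another. The bond orders are of Wiberg's kind, in the IAO basis and the charges are IAO charges, at B3LYP-D3(BJ)/def2-SVP. The two breaking bonds show a bond order of 0.21 for C4-S10 at the transition state and a bond order of 0.35 for C3-S10. The bonds drawn double in the triene show a bond order of 1.58 for C4-C5, a bond order of 1.46 for C1-C7 and a bond order of 1.43 for C2-C3. The bonds drawn single in the triene show a bond order of 1.28 for C5-C1 and a bond order of 1.37 for C7-C2.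

Then look at the atoms that part company. The sulfur atom has a charge of 1.90 e on S10 at the reactant end of the path and then a charge of 1.48 e on S10 at the transition state. On one side of it, the calculation has a charge of -0.44 e on C4 at the reactant end of the path and then a charge of -0.30 e on C4 at the transition state. On the other side, it has a charge of -0.44 e on C3 at the reactant end of the path and then a charge of -0.35 e on C3 at the transition state.

That leaves the question of where the saddle point stands on the path. The path has a single stage. At the transition state, C4-S10 is further along than C3-S10. C4-S10 stands at 72% of its change in bond order at the transition state, and C3-S10 stands at 55% of its change in bond order. On average the two breaking bonds stand at 63% of their change in bond order. The blind forecast that the transition state would be central does not hold: the saddle point is late.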